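`C[Si](C)(C)C[CH2:7][C:3][N:9](C)C`

A dimethylamino group sits on C3 of the reactant, `C[Si](C)(C)C[CH2:7][C:3][N:9](C)C`, bonded through N9, which carries its two methyl groups besides C3. C3 has only two neighbours, N9 and C7, and carries no hydrogen: this is the carbene carbon. Next door, C7 is a methylene carbon with two hydrogens, H7 being one of them. Its other carbon neighbour is a second methylene carbon, and that one is bonded to the silicon of a trimethylsilyl group. The product is `C[Si](C)(C)C/[CH:7]=[CH:3]/[N:9](C)C`, an enamine. The step drawn here, read from left to right, is a 1,2-shift of hydrogen in a singlet carbene. Both sides are uncharged as drawn and hold the same atoms, so reactant and product are isomers. Reading across the arrow, H7-C3 is the new bond and H7-C7 is lost: H7 passes from C7 to C3. C7-C3 rises to a double bond. On the product side, C3 carries N9, the former H7 and C7, while C7 carries one hydrogen and the methylene carbon bonded to silicon. The drawing puts the dimethylamino group and the trimethylsilylmethyl group trans across the new double bond.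

One set of geometries, optimised at B3LYP-D3(BJ)/def2-SVP, serves both levels; reaction energies are differences between the reactant and the product, each at its lowest located minimum; the energies are electronic, in the gas phase. For this step the calculation gives a reaction energy of -35.4 kcal/mol at B3LYP-D3(BJ)/def2-SVP and of -34.4 kcal/mol at B3LYP-D3(BJ)/def2-TZVP: the reaction energy shifts by +1.0 kcal/mol. For this class (117 counted steps), shifts run from +0.7 kcal/mol to +2.2 kcal/mol in eight cases of ten, with a median of +1.5 kcal/mol; this step is among those counted and lies inside that span. With a further step of this class in hand, its reaction energy at B3LYP-D3(BJ)/def2-SVP plus 1.5 kcal/mol stands for the one at B3LYP-D3(BJ)/def2-TZVP, allowing 0.8 kcal/mol, that span's farthest reach from its median; the margin tells how well the one level can stand in for the other in this class, not how accurate either is. For this step the rule yields -35.4 kcal/mol plus 1.5 kcal/mol, that is -33.9 kcal/mol; at B3LYP-D3(BJ)/def2-TZVP the calculation gives -34.4 kcal/mol; the difference, 0.5 kcal/mol, is inside the margin.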